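In `COc1ccc([S@@:3](=O)[O:9][CH2:2][C:1]#[CH:4])cc1>>COc1ccc([S@:3](=O)([CH:4]=[C:1]=[CH2:2])=[O:9])cc1`, the sulfur S3 on the left carries an aryl ring with a methoxy group, a doubly bonded oxygen and the singly bonded oxygen O9.

What lies beyond O9? It is bonded to the methylene carbon C2, C2 is bonded to the alkyne carbon C1, and C1 is triply bonded to the terminal carbon C4, which bears one hydrogen.

As drawn, from left to right, this step is a [2,3] rearrangement of a propargyl sulfinate to an allenyl sulfone.

Which bonds change between the labelled atoms? The C4-S3 bond forms and the C2-O9 bond breaks. C1-C2 rises to a double bond, and O9-S3 rises to a double bond. C4-C1 is triple on the left and double on the right.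

What stands at the reacting atoms on the right? S3 bears two doubly bonded oxygens, the aryl ring and C4. C4 bears one hydrogen, C1 has two double bonds, one to C4 and one to C2, and C2 is a methylene end.

What shape do these atoms take at the saddle point? There the reacting atoms form a ring of five atoms.

A solvent model enters by single points alone, on the geometries optimised in the gas phase; the zero of every barrier is the reactant at its lowest located minimum; all barriers rest on electronic energies from B3LYP-D3(BJ)/def2-SVP. This step has a barrier of 31.7 kcal/mol in the gas phase and one of 30.1 kcal/mol in a conductor-like polarizable continuum model of acetonitrile: a change of -1.6 kcal/mol. Taking the 79 counted steps of the class together, the shifts centre on a median of -1.9 kcal/mol, with eight of ten inside -3.1 kcal/mol to -1.3 kcal/mol; this step is one of the counted; it lies within that span. For a further step that belongs to this class, the estimate of the barrier in the conductor-like model of acetonitrile is the value in the gas phase less 1.9 kcal/mol, in most cases within 1.2 kcal/mol (so far does the span reach from its median); the margin is as wide as the shift scatters in the class and says nothing of a model's accuracy; with 1.2 kcal/mol of margin on 1.9 kcal/mol, eight cases of ten share the sign of the shift, while its size runs from -3.1 kcal/mol to -1.3 kcal/mol. Taking this step as the case, 31.7 kcal/mol less 1.9 kcal/mol is 29.8 kcal/mol; the calculation in the conductor-like model of acetonitrile gives 30.1 kcal/mol, so that 0.3 kcal/mol lies between the two, inside the margin; the barrier in the gas phase, left as it is, lies 1.6 kcal/mol from the value computed in the conductor-like model of acetonitrile.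

How often such an estimate holds was counted on some computed cases of the class; for further cases it may hold less often.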